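`C[N:5]=[N+:2]=[N-:3].COCC[C:6]#[CH:1]`

In the structures as drawn, a methyl group sits on N5 at one end of the azide chain, a methoxyethyl chain sits on C6 of the alkyne, and the other alkyne carbon, C1, bears only hydrogen. The reaction as drawn is `C[N:5]=[N+:2]=[N-:3].COCC[C:6]#[CH:1]>>COCC[c:6]1[n:5](C)[n:2][n:3][cH:1]1`. As drawn, from left to right, this step is a 1,3-dipolar cycloaddition of an azide to an alkyne. Two bonds form, N5-C6 and N3-C1. The product has a ring of five atoms, and its two substituents stand on neighbouring ring atoms, N5 and C6.

From the structures one would expect a slow reaction. The forecaster reasoned that neither partner had a strongly perturbed frontier orbital, and it expected the climb to be paid mainly in distortion of the azide. It thought that the ether oxygen of the chain would be too far from C6 to take part. The forecaster reasoned that substituents on adjacent ring atoms would cost a little in barrier. For the energy of the whole step, the forecaster argued that two pi bonds would be traded for two sigma bonds. It expected a further gain from a five-membered ring with six pi electrons.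

At the transition state the reacting atoms form a ring of five atoms. For the energies, here the level is ωB97M-V/def2-TZVP//B3LYP-D3(BJ)/def2-SVP in the gas phase, energies are told in electronic energy and a barrier is measured from the separated molecules, save where something else is named. The calculation finds a 22.3 kcal/mol barrier above the separated molecules, in electronic energy at ωB97M-V/def2-TZVP//B3LYP-D3(BJ)/def2-SVP in the gas phase. The blind forecast of 25.0 kcal/mol for the barrier in electronic energy above the separated molecules at ωB97M-V/def2-TZVP//B3LYP-D3(BJ)/def2-SVP in the gas phase turned out 2.7 kcal/mol too high.

The same geometries can be taken to other levels. The barrier in electronic energy above the separated molecules in the gas phase, always with the saddle point and the minima on both sides as optimised at B3LYP-D3(BJ)/def2-SVP, comes to 15.9 kcal/mol at B3LYP-D3(BJ)/def2-SVP, 20.0 kcal/mol at B3LYP-D3(BJ)/def2-TZVP, 22.1 kcal/mol at M06-2X/6-311+G(d,p), 15.8 kcal/mol at PBE0-D3(BJ)/def2-SVP and 22.3 kcal/mol at ωB97M-V/def2-TZVP. Staying with one functional, in electronic energy in the gas phase, the change from B3LYP-D3(BJ)/def2-SVP to B3LYP-D3(BJ)/def2-TZVP//B3LYP-D3(BJ)/def2-SVP raises the barrier, counted from the separated molecules, by 4.1 kcal/mol. With functional and basis set both changed, in electronic energy in the gas phase, the change from B3LYP-D3(BJ)/def2-SVP to M06-2X/6-311+G(d,p)//B3LYP-D3(BJ)/def2-SVP raises the barrier, counted from the separated molecules, by 6.2 kcal/mol. With the basis set kept, in electronic energy in the gas phase, the change from B3LYP-D3(BJ)/def2-SVP to PBE0-D3(BJ)/def2-SVP//B3LYP-D3(BJ)/def2-SVP moves the barrier, counted from the separated molecules, by 0.1 kcal/mol: the two values count as about the same.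

The continuum media come last. The barrier, counted from the separated molecules, rises by 1.5 kcal/mol on the way from the gas phase into a conductor-like polarizable continuum model of acetonitrile, at B3LYP-D3(BJ)/def2-SVP, in electronic energy. With the second model of that solvent, the barrier, counted from the separated molecules, moves by 0.5 kcal/mol on the way from the gas phase into the SMD (solvation model based on density) continuum model of acetonitrile, at B3LYP-D3(BJ)/def2-SVP, in electronic energy: the two values count as about the same. For the other solvent, the barrier, counted from the separated molecules, moves by 1.0 kcal/mol on the way from the gas phase into a conductor-like polarizable continuum model of toluene, at B3LYP-D3(BJ)/def2-SVP, in electronic energy: the two values count as about the same. With its second model, the barrier, counted from the separated molecules, moves by 0.2 kcal/mol on the way from the gas phase into the SMD (solvation model based on density) continuum model of toluene, at B3LYP-D3(BJ)/def2-SVP, in electronic energy: the two values count as about the same.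

What remains is where the step leads. The path ends with a reaction energy that comes to -73.3 kcal/mol between the minima at the two ends of the path, in electronic energy at ωB97M-V/def2-TZVP//B3LYP-D3(BJ)/def2-SVP in the gas phase. The same path shows a reaction energy that comes to -72.0 kcal/mol between the minima at the two ends of the path, in electronic energy at B3LYP-D3(BJ)/def2-SVP in the gas phase. The step also has a reaction energy that comes to -76.4 kcal/mol between the separate, relaxed molecules of the two sides, in electronic energy at ωB97M-V/def2-TZVP//B3LYP-D3(BJ)/def2-SVP in the gas phase. The blind forecast of -60.0 kcal/mol for the reaction energy in electronic energy between the separate, relaxed molecules of the two sides at ωB97M-V/def2-TZVP//B3LYP-D3(BJ)/def2-SVP in the gas phase turned out 16.4 kcal/mol too high.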